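You ask: how far along its path does the saddle point of this step lie, and does the step go with others of its kind?

Start with the drawing, `[CH3:8][OH:1].C[C:6](CC(F)(F)F)=[O:9]>>[CH2:8]=[O:1].C[C@@H:6](CC(F)(F)F)[OH:9]`, and with what stands on the reacting atoms. Two molecules stand on the left. The alcohol `[CH3:8][OH:1]` has one carbon, C8, and one oxygen, O1. C8 carries O1, the hydrogen here named H8 and two further hydrogens. O1 carries C8 and the named hydrogen H1. The ketone `C[C:6](=[O:9])CC(F)(F)F` has its carbonyl group at C6 and O9. C6 carries a methyl group on one side and a methylene group on the other, and that methylene group carries a trifluoromethyl group. The three fluorines therefore stand on the carbon next but one to C6. C6 holds no hydrogen as drawn, and O9 is bonded to C6 alone.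

The step drawn here, read from left to right, is an uncatalysed transfer of two hydrogens from an alcohol to a carbonyl group.

Now read the bonds across the arrow. H8 leaves C8 and arrives at C6, so H8-C8 breaks and H8-C6 forms. H1 leaves O1 and arrives at O9, so O1-H1 breaks and H1-O9 forms. That makes two bonds formed and two broken, with one hydrogen passing from carbon to carbon and the other from oxygen to oxygen. C8-O1 rises to a double bond, and C6-O9 drops to a single bond. The two molecules thus trade roles: the alcohol becomes a carbonyl compound, and the ketone becomes an alcohol.

On the right stands formaldehyde, `[CH2:8]=[O:1]`, in which C8 keeps its two unnamed hydrogens and O1 is bonded to C8 alone. Beside it stands the secondary alcohol `C[C@H:6]([OH:9])CC(F)(F)F`. Its C6 now carries four different groups: the methyl group, the methylene group with its trifluoromethyl group, the former H8, and O9 with the former H1. The product is drawn with one definite configuration at C6.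

How far a bond has come means the share that it has made of its change in Wiberg bond order between the path's two ends; energies are electronic, at B3LYP-D3(BJ)/def2-SVP, in the gas phase, counted from the complex of the two partners. The barrier comes to 35.2 kcal/mol, the reaction energy to +9.6 kcal/mol. The saddle point in numbers: H8-C6 1.35 Å (bond order 0.45), H1-O9 1.17 Å (bond order 0.46), H8-C8 1.33 Å (bond order 0.48) and O1-H1 1.21 Å (bond order 0.41). At the saddle point the four forming and breaking bonds have come 51% of their way on the mean; its class, 93 steps computed alike, has a median of 51%, with eight of ten from 48% to 53%: this step lies inside that span. Up to a reaction energy of +5.8 kcal/mol, their median, these steps make up the less uphill half, with saddle points at a median of 50%; the other half at 52%: in this class the bonds have come less far at the saddle points of the less uphill steps; this step is of the more uphill half. Its class beside two others computed alike, in the order of their median reaction energies; each gives that median and the median of how far the bonds have come at the saddle points: 229 steps of the kind a 1,3-dipolar cycloaddition of a nitrone to an alkyne: -43.2 kcal/mol, 31%; 103 steps of the kind a Wolff rearrangement: -23.2 kcal/mol, 40%; this step's own class, 93 steps: +5.8 kcal/mol, 51%. Within 3 points of the median of this step's class: there lie eight of ten or more of its steps, and so much a next step of the class has to allow for; less far the less uphill that next step is. At the more reliable ωB97M-V/def2-TZVP the median reaction energy for the Wolff rearrangement would be about -33 kcal/mol in place of -23.2 kcal/mol.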